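The bonds to make and break in `C1CO[B:7]([CH2:2][CH:1]=[CH2:5])O1.c1csc([CH:9]=[O:4])c1>>c1csc([C@H:9]([CH2:5][CH:1]=[CH2:2])[O:4][B:7]2OCCO2)c1` are three: C5-C9 forms, B7-O4 forms and C2-B7 breaks. The step drawn here, read from left to right, is an allylboration of an aldehyde. The boron partner is `[CH2:5]=[CH:1][CH2:2][B:7]1OCCO1`. Its boron atom, B7, is bonded to C2 and to two oxygen atoms, and these oxygens belong to a five-membered ring completed by a two-carbon bridge. Its allyl group runs from the methylene carbon C2, through C1, which bears one hydrogen, to the terminal methylene carbon C5, with the carbon-carbon double bond drawn between C1 and C5. The aldehyde is `[O:4]=[CH:9]c1cccs1`. Its carbon C9 bears one hydrogen, the double bond to O4 and a thiophene ring, attached through the ring carbon next to sulfur. Three further bonds differ between the two sides as drawn: C5-C1 drops to a single bond, C1-C2 rises to a double bond and O4-C9 drops to a single bond. At the saddle point, the reacting atoms B7, C2, C1, C5, C9 and O4 form a ring of six atoms in the chair form. In the product, `[CH2:2]=[CH:1][CH2:5][C@H:9]([O:4][B:7]1OCCO1)c1cccs1`, C9 is a stereocentre bearing hydrogen, the thiophene ring, O4 and C5, while B7 bears O4 and the two oxygens of its five-membered ring. C2 is now the terminal methylene carbon of the alkene. The two barriers told here count from the separated molecules; in this class two molecules meet at the saddle point; all at B3LYP-D3(BJ)/def2-SVP, geometries and harmonic frequencies too, as ideal gases at 298.15 K and 1 atm each. To reach a free energy of activation the electronic barrier is corrected for zero-point energy, for thermal enthalpy and, through minus the temperature times its change, for entropy. In electronic energy the barrier is 3.2 kcal/mol, in free energy 21.1 kcal/mol: this step's correction comes to +17.9 kcal/mol. At the saddle point the two partners travel and tumble as one body; the free motion that is lost shows in the entropy term, +17.5 kcal/mol by itself. The class is counted over 56 steps: their median correction is +17.2 kcal/mol, and four in five of them fall between +16.3 kcal/mol and +18.2 kcal/mol; the step told here lies inside that range. Adding 17.2 kcal/mol to the electronic barrier of each of these steps gave the one in free energy to within 1.0 kcal/mol in at least four cases in five: the margin to keep. 3.2 kcal/mol plus 17.2 kcal/mol makes 20.4 kcal/mol; computed: 21.1 kcal/mol; the gap, 0.7 kcal/mol, lies inside the margin. B3LYP-D3(BJ)/def2-SVP puts this step's electronic barrier too low: on the same geometries ωB97M-V/def2-TZVP gives 10.8 kcal/mol.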